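The question is how high the barrier of the step `[F:3][C:8][F:9].Clc1ccccc1[C:4]#[C:2]c1ccccc1>>Clc1ccccc1[C:4]1=[C:2](c2ccccc2)[C@@:8]1([F:3])[F:9]` is, and which number the word barrier stands for. C8 carries F3 and F9 and no other group. C4 bears a phenyl ring with a chlorine atom on the ring carbon next to the point of attachment, and C2 bears a plain phenyl ring. C2 and C4 are the two ends of the triple bond. The bonds C8-C4 and C8-C2 form, and C4-C2 drops to a double bond. The product `FC1(F)C(c2ccccc2)=C1c1ccccc1Cl` holds a three-membered ring. As drawn, from left to right, this step is an addition of a singlet carbene to an alkyne (a cyclopropene forms).

The forecaster reasoned that the lone pairs on F3 and F9 would push density into the empty p orbital on C8 and make the carbene slower. It thought that a triple bond would be a poorer partner than a double bond, because its pi electrons should be held more tightly. The two aryl rings were expected to help a little by stabilising positive charge on C2 and C4. The forecaster argued that two new sigma bonds for one spent pi bond would release much energy, but the small ring and the lost conjugation would take much of it back. The forecaster concluded that the step would be clearly exothermic.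

The level is ωB97M-V/def2-TZVP//B3LYP-D3(BJ)/def2-SVP in the gas phase and the energies are given in electronic energy, unless something else is named; a barrier is counted from the separated molecules. The calculation places the saddle point at a barrier in electronic energy above the separated molecules at ωB97M-V/def2-TZVP//B3LYP-D3(BJ)/def2-SVP in the gas phase that comes to 6.7 kcal/mol. On the height of this saddle point, the blind forecast of 12.0 kcal/mol for the barrier in electronic energy above the separated molecules at ωB97M-V/def2-TZVP//B3LYP-D3(BJ)/def2-SVP in the gas phase lies 5.3 kcal/mol over the calculated value.

The next matter is the kind of energy. The zero-point term leads to a barrier in electronic energy with zero-point energy above the separated molecules at ωB97M-V/def2-TZVP//B3LYP-D3(BJ)/def2-SVP in the gas phase that comes to 7.5 kcal/mol. Next in line stands a barrier in enthalpy above the separated molecules at ωB97M-V/def2-TZVP//B3LYP-D3(BJ)/def2-SVP in the gas phase that comes to 7.2 kcal/mol. The free energy then enters as a barrier in free energy (harmonic, 1 atm) above the separated molecules at ωB97M-V/def2-TZVP//B3LYP-D3(BJ)/def2-SVP in the gas phase that comes to 18.7 kcal/mol. The treatment of the low modes leads to a barrier in free energy (low modes after Grimme, 1 atm) above the separated molecules at ωB97M-V/def2-TZVP//B3LYP-D3(BJ)/def2-SVP in the gas phase that comes to 19.7 kcal/mol. A standard state for the free energy of dissolved species is a reference concentration of each molecule, given in moles per litre, in place of a reference pressure of the gas. With that reference, the harmonic treatment arrives at a barrier in free energy (harmonic, 1 M) above the separated molecules at ωB97M-V/def2-TZVP//B3LYP-D3(BJ)/def2-SVP in the gas phase that comes to 16.8 kcal/mol. The low-mode treatment arrives at a barrier in free energy (low modes after Grimme, 1 M) above the separated molecules at ωB97M-V/def2-TZVP//B3LYP-D3(BJ)/def2-SVP in the gas phase that comes to 17.8 kcal/mol.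

The last matter for the barrier is where the count starts. Counted from the complex of the two partners the barrier in electronic energy at B3LYP-D3(BJ)/def2-SVP in the gas phase is 5.0 kcal/mol higher than counted from the separated molecules. One caution: in a basis of this size each partner borrows the other's basis functions once the two are close, which lowers the complex and the transition state by a few kcal/mol against the separated molecules (basis-set superposition). Now come the barriers from that minimum at the reactant end of the path. Taking the complex as the start, the calculation arrives at a barrier in electronic energy above the complex of the two partners at ωB97M-V/def2-TZVP//B3LYP-D3(BJ)/def2-SVP in the gas phase that comes to 9.4 kcal/mol. Enthalpy gives a barrier in enthalpy above the complex of the two partners at ωB97M-V/def2-TZVP//B3LYP-D3(BJ)/def2-SVP in the gas phase that comes to 8.5 kcal/mol. Free energy gives a barrier in free energy (harmonic, 1 atm) above the complex of the two partners at ωB97M-V/def2-TZVP//B3LYP-D3(BJ)/def2-SVP in the gas phase that comes to 12.0 kcal/mol. The low-mode treatment gives a barrier in free energy (low modes after Grimme, 1 atm) above the complex of the two partners at ωB97M-V/def2-TZVP//B3LYP-D3(BJ)/def2-SVP in the gas phase that comes to 11.1 kcal/mol.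

Where does the step lead? The path shows a -49.0 kcal/mol reaction energy in electronic energy between the minima at the two ends of the path at ωB97M-V/def2-TZVP//B3LYP-D3(BJ)/def2-SVP in the gas phase. The same path also shows a -53.0 kcal/mol reaction energy in electronic energy between the minima at the two ends of the path at B3LYP-D3(BJ)/def2-SVP in the gas phase. The relaxed molecules show a -51.6 kcal/mol reaction energy in electronic energy between the separate, relaxed molecules of the two sides at ωB97M-V/def2-TZVP//B3LYP-D3(BJ)/def2-SVP in the gas phase. The blind forecast of -30.0 kcal/mol for the reaction energy in electronic energy between the separate, relaxed molecules of the two sides at ωB97M-V/def2-TZVP//B3LYP-D3(BJ)/def2-SVP in the gas phase lies 21.6 kcal/mol over the calculated value.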